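The reacting atoms carry different groups. In `CC(C)C[c:1]1[n:10][n:11][cH:4][n:3][n:8]1`, a ring of four nitrogens and two carbons, C1 bears an isobutyl group and C4 bears a hydrogen. In the alkyne `C[C:6]#[CH:9]`, C6 bears a methyl group and C9 bears a hydrogen. The product side is the single molecule `CC(C)C[C@@:1]12[N:10]=[N:11][C@@H:4]([N:3]=[N:8]1)[C:6](C)=[CH:9]2`.

The step drawn here, read from left to right, is a Diels-Alder reaction of an azine with an alkyne.

Which bonds are new on the product side? Two bonds form, C1-C9 and C4-C6. The ring carbon with the isobutyl group is joined to the hydrogen-bearing end of the alkyne, and the ring carbon with the hydrogen is joined to the methyl-bearing end.

What becomes of the bonds already present? None of them is gone: each pair of atoms bonded on the left of the drawing is still bonded on the right. C9-C6, a triple bond in the alkyne, is a double bond in the product. C1-N8, C1-N10, N3-C4 and N11-C4 each drop to a single bond, and N8-N3 and N10-N11 each rise to a double bond.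

What skeleton do the new bonds make? C1 and C4 are the two bridgeheads of a bicyclic product.

Energies, geometries and harmonic frequencies alike come from B3LYP-D3(BJ)/def2-SVP, gas phase; the two reaction energies told here are taken between the separate, relaxed molecules of the two sides, as the product side's energy less the reactant side's; in this class two molecules become one; ideal gases, 1 atm for each species, 298.15 K: so the free energies are defined; the entropy term is the step's change of entropy times minus the temperature, and entropy that is lost gives that term a plus sign. This step's reaction energy is -38.2 kcal/mol in electronic energy and -20.9 kcal/mol in free energy: a correction of +17.3 kcal/mol. Two molecules end as one, so free motion has turned into vibration: the entropy term alone comes to +15.1 kcal/mol; zero-point energy and thermal enthalpy account for the other +2.2 kcal/mol of the correction. Taking every class together, over 30,148 computed steps in which two molecules become one, none larger than 28 non-hydrogen atoms, the corrections have +18.1 kcal/mol as their median, and four in five of them lie from +16.0 kcal/mol to +19.8 kcal/mol; for a similar step of a class not counted here the rule by the count of molecules says: add 18.1 kcal/mol to its electronic reaction energy; margin 2.1 kcal/mol. That count is mostly of cycloadditions, though, and a whole class of any kind can lie outside its margin, often at about 15 kcal/mol. Narrowed to this class (182 counted steps) the median correction is +17.7 kcal/mol and four in five fall between +15.7 kcal/mol and +19.3 kcal/mol; this step's own correction lies inside that range. The class's rule gives a further step's reaction energy in free energy as its electronic reaction energy plus 17.7 kcal/mol, and its margin is 2.0 kcal/mol, that range's farthest reach from its median, which covers at least four in five of the counted steps; a margin here is on the correction alone, not on the reaction energy's own accuracy. On this step, by the count of molecules alone, -38.2 kcal/mol plus 18.1 kcal/mol gives -20.1 kcal/mol, which lies 0.8 kcal/mol from the computed -20.9 kcal/mol: inside the count's margin of 2.1 kcal/mol. With the class known, -38.2 kcal/mol plus 17.7 kcal/mol comes to -20.5 kcal/mol, which leaves 0.4 kcal/mol to the computed -20.9 kcal/mol, inside the class's margin of 2.0 kcal/mol; here the class's rule comes nearer.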